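`C[C:5]([CH3:2])=[CH:10][N-:7][N+:6]#[C:1]c1ccccc1F`

Two methyl groups sit on C5 at the end of the vinyl group, one of them with C2 as its carbon, and an ortho-fluorophenyl ring sits on C1 of the nitrile imine: `C[C:5]([CH3:2])=[CH:10][N-:7][N+:6]#[C:1]c1ccccc1F>>C[C:5](=[CH2:2])/[CH:10]=[N:7]\[N:6]=[CH:1]\c1ccccc1F`. As drawn, from left to right, this step is a [1,6] shift of hydrogen from a methyl group, cis to the dipole on the far carbon of the vinyl group, to the nitrile carbon of an N-vinyl nitrile imine, giving an azine. This shift is one of two rival steps of this nitrile imine, and this calculation does not show it to beat the other, ring closure to a 4H-pyrazole.

The fluorine stands on the ring carbon next to the one bonded to C1. The molecule on the left is neutral overall but is drawn with separated charges, a negative charge on N7 and a positive charge on N6. The molecule on the right is the azine, drawn with no formal charges. C2 holds three hydrogens on the left, H2 among them, and two on the right, where it is a methylene end. C1 holds no hydrogen on the left. The new bond on the product side is H2-C1, and the bond that is gone is H2-C2. C2-C5 rises to a double bond, and C5-C10 drops to a single bond. C10-N7 rises to a double bond. N6-C1 is drawn as a triple bond on the left and as a double bond on the right. The drawn product carries two carbon-nitrogen double bonds, C10-N7 and N6-C1, and one new carbon-carbon double bond, C2-C5.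

The two reaction energies told here are taken between the reactant and the product, each at its lowest located minimum, as the product side's energy less the reactant side's; the geometries, the harmonic frequencies and the energies all come from one level, B3LYP-D3(BJ)/def2-SVP in the gas phase; the class is one in which one molecule becomes another. In electronic energy the reaction energy is -20.3 kcal/mol, with zero-point energy -19.3 kcal/mol: this step's correction comes to +1.0 kcal/mol. Every vibration keeps some energy even at absolute zero, its zero-point energy, and the correction is the change of that energy; as many molecules leave as entered, and what changes is how stiff the vibrations are. Class aside, over 17,607 computed steps in which one molecule becomes another, none larger than 26 non-hydrogen atoms, the corrections have their median at 0.0 kcal/mol; -0.9 kcal/mol to +1.9 kcal/mol holds four in five; for a step whose class is not counted, that gives the rule by the count of molecules: the electronic reaction energy as it stands, margin 1.9 kcal/mol. Among 99 counted steps of this class the median correction is +0.7 kcal/mol; +0.3 kcal/mol to +1.0 kcal/mol holds four in five; the step told here stands at the upper end of that range. Knowing the class sharpens the estimate: add 0.7 kcal/mol to the electronic reaction energy of a further step to reach the one with zero-point energy, margin 0.4 kcal/mol, and at least four in five of the counted corrections lie that near the median; the two margins come from how far the corrections scatter; the error of the level itself is in neither; this class's margin exceeds half of its median correction (0.4 kcal/mol against 0.7 kcal/mol): four in five counted steps are corrected the same way, by anything from +0.3 kcal/mol to +1.0 kcal/mol, so the class's rule gives the sign rather than the amount. Here the rule by the count of molecules leaves -20.3 kcal/mol as it stands, and the calculation gives -19.3 kcal/mol: a gap of 1.0 kcal/mol, inside that rule's margin of 1.9 kcal/mol. Worked with the class's median, -20.3 kcal/mol plus 0.7 kcal/mol comes to -19.6 kcal/mol, which lies 0.3 kcal/mol from the computed -19.3 kcal/mol, inside the class's margin of 0.4 kcal/mol; the nearer estimate is the class's.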